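On seeing the structures, the forecaster thought of a substituent moving across a ring that opens as it goes. What do the drawings themselves say? The reactant `N[O:6][CH:9]1NO[C:2](=O)[O:4]1` holds a five-membered ring that contains C9, a nitrogen, an oxygen, the carbonyl carbon C2 and O4. The aminooxy oxygen O6 hangs on C9 outside that ring. In the product `N[O:6][C:2](=O)ON[CH:9]=[O:4]` the ring is gone. C2-O6 forms, C2-O4 breaks, C9-O6 breaks, and C9 ends as a formyl carbon with O4 as its carbonyl oxygen.

How high should the climb be? The forecaster reasoned that O6 must reach C2 while O4 leaves it and C9 flattens toward a carbonyl carbon, and it reasoned that such a shuffle would be costly. The forecaster thought that the amino group makes O6 a fair nucleophile. It reasoned that negative character on O4 would be eased as O4 becomes a carbonyl oxygen, so the cost should stay under that of a shift among carbons and hydrogens alone.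

How stretched should the breaking bonds be? The forecaster expected C2-O4 to be partly stretched, since it thought the carbonyl carbon would gladly go tetrahedral. It expected C9-O6 to be the longer of the two, since that bond should have to give way for the formyl double bond to appear. Where on the path should the saddle point lie? The forecaster judged that it would lie in the middle.

Now to what has to be known, one item at a time. What is the arrangement at the saddle point? The reacting atoms C2, O4, C9 and O6 form a ring of four atoms there, and the optimised structure has a single imaginary frequency of 528i cm-1. As for the course of the path, the path runs in one stage.

How long is the ring bond that opens? It starts from a C2-O4 distance of 1.36 Å at the reactant end of the path, and the saddle point shows a C2-O4 distance of 1.90 Å at the transition state. On this length, the forecast of 1.85 Å for C2-O4 is 0.05 Å shorter than the calculated value and counts as a hit.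

What about the bond by which O6 leaves C9? The computed geometry has a C9-O6 distance of 1.39 Å at the reactant end of the path, and then a C9-O6 distance of 1.70 Å at the transition state. The forecast of 1.95 Å for C9-O6 is 0.25 Å longer than the calculated value. Set side by side, C9-O6 at the transition state, 1.70 Å, is shorter than C2-O4, 1.90 Å. The forecast that C9-O6 would be the longer of the two does not hold. The new bond is the third distance to ask about: the structure shows a C2-O6 distance of 1.84 Å at the transition state, against a C2-O6 distance of 1.34 Å at the product end of the path.

Which motion carries the molecule over the top? In the calculation, of the stretching of the three forming and breaking bonds in the imaginary mode, C9-O6 makes up 42%.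

Distances alone do not tell how much bonding remains, so a measure is needed: by bond order is meant the Wiberg bond order in the IAO basis, by charge the IAO charge, at B3LYP-D3(BJ)/def2-SVP. For the ring bond, C2-O4 stands at 65% of its change in bond order at the transition state. For the bond from C9, C9-O6 stands at 45% of its change in bond order, and for the new bond, C2-O6 stands at 38% of its change in bond order. The formyl bond in the making carries a bond order of 1.33 for C9-O4. Does O4 take up charge on the way? The analysis assigns -0.36 e on O4 at the reactant end of the path and -0.48 e on O4 at the transition state.

What do these changes come to as a whole? Over the set, the three forming and breaking bonds have made 49% of their change in bond order on average. The place of the saddle point on the path: the blind forecast that the transition state would be central holds: this is a central transition state.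

The energy is left, and it needs a convention: what follows is electronic energy at ωB97M-V/def2-TZVP on geometries from B3LYP-D3(BJ)/def2-SVP in the gas phase wherever nothing else is named, with each barrier counted from the minimum at the reactant end of the path. Between the two ends the calculation finds a 1.4 kcal/mol reaction energy in electronic energy between the minima at the two ends of the path at ωB97M-V/def2-TZVP//B3LYP-D3(BJ)/def2-SVP in the gas phase. How much does the height depend on the method? One functional yields a barrier of 54.8 kcal/mol in electronic energy above the minimum at the reactant end of the path at B3LYP-D3(BJ)/def2-SVP in the gas phase. Another yields a barrier of 60.0 kcal/mol in electronic energy above the minimum at the reactant end of the path at M06-2X/def2-TZVP//B3LYP-D3(BJ)/def2-SVP in the gas phase. The third result is a barrier of 56.6 kcal/mol in electronic energy above the minimum at the reactant end of the path at ωB97M-V/def2-TZVP//B3LYP-D3(BJ)/def2-SVP in the gas phase. Against that figure, the blind forecast of 38.0 kcal/mol for the barrier in electronic energy above the minimum at the reactant end of the path at ωB97M-V/def2-TZVP//B3LYP-D3(BJ)/def2-SVP in the gas phase lies 18.6 kcal/mol under the calculated value.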